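`C=CC[N+:5](=[CH2:6])[O-:7].C[C:8](C(F)(F)F)=[CH2:9]`

Before any figure is quoted, what exactly is being crossed? The bonds change in a ring of five atoms at the saddle point, made up of N5, C6, C8, C9 and O7, in the shape called exo. Endo and exo go by the alkene's methyl group here, and not by its trifluoromethyl group. The partners are `C=CC[N+:5](=[CH2:6])[O-:7]` and `C[C:8](C(F)(F)F)=[CH2:9]`. N5 carries a formal positive charge and O7 a formal negative one. C8 carries a methyl group and the trifluoromethyl group, and C9 is a methylene end. C6-C8 forms and O7-C9 forms, which gives `C=CC[N:5]1[CH2:6][C@@:8](C)(C(F)(F)F)[CH2:9][O:7]1`. C6-N5 drops to a single bond, and C8-C9 drops to a single bond.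

How high is the barrier of this one saddle point, in which kind of energy, and counted from where? A convention has to be fixed at the outset: what follows is electronic energy at ωB97M-V/def2-TZVP on geometries from B3LYP-D3(BJ)/def2-SVP in the gas phase wherever nothing else is named, with each barrier counted from the separated molecules. Under that convention the calculation finds a barrier in electronic energy above the separated molecules at ωB97M-V/def2-TZVP//B3LYP-D3(BJ)/def2-SVP in the gas phase that comes to 11.1 kcal/mol.

What does the vibrational ground state do to this figure? With it included, the saddle point stands at a barrier in electronic energy with zero-point energy above the separated molecules at ωB97M-V/def2-TZVP//B3LYP-D3(BJ)/def2-SVP in the gas phase that comes to 12.5 kcal/mol. And thermal energy? The next kind is a barrier in enthalpy above the separated molecules at ωB97M-V/def2-TZVP//B3LYP-D3(BJ)/def2-SVP in the gas phase that comes to 11.9 kcal/mol.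

Which quantity enters a rate expression? The free energy of activation is the difference in free energy between the transition state and the chosen starting point. Computed with every vibration taken as harmonic, the step has a barrier in free energy (harmonic, 1 atm) above the separated molecules at ωB97M-V/def2-TZVP//B3LYP-D3(BJ)/def2-SVP in the gas phase that comes to 25.7 kcal/mol. How are the softest vibrations handled? Treated the other way, the same saddle point shows a barrier in free energy (low modes after Grimme, 1 atm) above the separated molecules at ωB97M-V/def2-TZVP//B3LYP-D3(BJ)/def2-SVP in the gas phase that comes to 26.4 kcal/mol. Which standard state is meant? Changing it leads to a barrier in free energy (low modes after Grimme, 1 M) above the separated molecules at ωB97M-V/def2-TZVP//B3LYP-D3(BJ)/def2-SVP in the gas phase that comes to 24.5 kcal/mol.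

From where else can the count begin? The two partners form a complex, and that complex is a second possible zero. Counted from it, the optimised structures yield a barrier in electronic energy above the complex of the two partners at ωB97M-V/def2-TZVP//B3LYP-D3(BJ)/def2-SVP in the gas phase that comes to 15.7 kcal/mol. The same zero also brings a barrier in free energy (low modes after Grimme, 1 atm) above the complex of the two partners at ωB97M-V/def2-TZVP//B3LYP-D3(BJ)/def2-SVP in the gas phase that comes to 18.1 kcal/mol. How far apart do the two zeros lie at the level of the geometries? There, counted from the complex of the two partners the barrier in electronic energy at B3LYP-D3(BJ)/def2-SVP in the gas phase is 7.2 kcal/mol higher than counted from the separated molecules. One caution: in a basis of this size each partner borrows the other's basis functions once the two are close, which lowers the complex and the transition state by a few kcal/mol against the separated molecules (basis-set superposition).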